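The structure to examine is `N#CSc1ccc(cc1)NC(c1n[n:5][n:7]([c:8]1[CH3:9])-[c:2]1[c:6]([Cl:3])ccc(C)[cH:4]1)=O`. Begin at the thiocyanate group, in which a sulfur atom carries a carbon triply bonded to a nitrogen. The sulfur stands on a benzene ring, and opposite it on that ring sits the nitrogen of an amide. The carbonyl carbon of the amide is bonded to a five-membered triazole ring, which holds three adjacent nitrogens: N7, N5 and an unlabelled nitrogen. That unlabelled nitrogen is bonded to the ring carbon carrying the amide, and this carbon is bonded to C8, which completes the ring by its bond to N7. From N7 the single bond N7-C2 leads to a second benzene ring, and this bond is the moving part. No bond forms or breaks: this is the passage of two linked aromatic rings through a common plane. The triazole ring and everything it carries turn as one unit about N7-C2 against the second benzene ring. Of the four atoms beside the axis, C8 bears a methyl group, N5 is bare, C6 bears a chlorine and C4 bears a hydrogen. One further methyl group stands on the ring carbon bonded to C4, away from the axis.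

The drawing leaves several questions open. How far from a shared plane do the rings stand at rest? Which atoms meet at the top, and how near do they come? Does the axis bond or the angle at N7 give way? What does the passage cost, and do the start and the end differ in energy?

The energies and structures were taken from OrbMol v2, a neural network potential. The shape at the outset comes first, in company with the other two points. At the outset the angle between the two ring planes is about 75°, at the top 0°, at the finish about 75°. At the top C8 faces C4 and N5 faces C6. The torsion C8-N7-C2-C6 is 180° at the top. H9 is one of the hydrogens of the methyl group on C8. Where C8 passes C4, H9···H4 closes to 2.02 Å at the top. Where N5 passes C6, N5···Cl3 closes to 2.82 Å at the top. At the top the angle N5-N7-C2 comes to 119°; it is 120° at the outset and 120° at the finish. N7-C2 goes from 1.42 Å at the outset to 1.44 Å at the top and to 1.42 Å at the finish. The potential approximates ωB97M-V in def2-TZVPD. The energies follow for the same points on the path.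

Values are gas-phase electronic energy, measured from the starting form. The passage carries a 12.5 kcal/mol barrier. A single starting conformer stands behind the barrier. End minus start comes to 0.1 kcal/mol, and the two count as level. Only this passage was computed, not the one that brings C8 past C6.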